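A: `[Pd+:5]<-1<-2(<-[CH2:1]=[CH2:2]1)([c:4]1c(cccc1)/C=C1\Cc3cccc(c3C1=O)O)<-[P:3](c1ccccc1)(CCC[P:6]2(c1ccccc1)c1ccccc1)c1ccccc1>>[Pd+:5]1<-2<-3(<-[c:4]4(cccc[c]24/C=C2/C(=O)c4c(C2)cccc4O)[CH2:2][CH2:1]1)<-[P:6](c1ccccc1)(CCC[P:3]3(c1ccccc1)c1ccccc1)c1ccccc1`. Take the hydroxy group as the far end. It sits on a benzene ring, on the carbon next to the ring-fusion carbon that carries the ketone. That benzene ring is fused to a five-membered ring holding the ketone and one methylene group.

B: The remaining carbon of that five-membered ring stands between ketone and methylene. Its double bond leads out to a carbon with one hydrogen, and that carbon is attached to a second benzene ring. The ring carbon beside the attachment is C4, and C4 is bonded to Pd5. That brings us to the metal.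

A: Behind both energies and geometries stands a neural network potential named OrbMol v2. How do I read the marks around Pd5?

B: Arrows mark ligand atoms that lend electrons to the metal, and arrows from neighbouring carbons stand for one side-on hold.

A: What else sits on Pd5?

B: The ligands of Pd5 at the start include bis(diphenylphosphino)propane. Each of P3 and P6 carries two phenyl groups, and the chain between them makes a six-membered ring with Pd5. Ethene, C1-C2, is the remaining ligand.

A: What charge does the whole thing carry?

B: The complex is a cation with one charge, treated without a counterion.

A: And what kind of step is it?

B: The step is an insertion of an alkene into a bond between cationic palladium and an aryl carbon. In the drawing C4-C2 forms while Pd5-C2 breaks and Pd5-C4 loosens; C1-C2 drops from a double to a single bond, and Pd5-C1 becomes a full single bond.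

A: Does the alkene have to turn first?

B: The alkene starts in the plane of the other ligands, so no turn from an upright form is in the barrier.

A: What stands across the metal from what?

B: At the start C4 stands across Pd5 from P3, at the end C1 from P6; rearranged forms were left out.

A: How does the forming bond run through the three points?

B: C4-C2 measures 2.02 Å at the saddle, against 2.67 Å in the first minimum and 1.52 Å in the second minimum. C1-C2 is 1.35 Å in the first minimum, 1.42 Å at the saddle point and 1.52 Å in the second minimum.

A: And the bonds to the metal?

B: In the first minimum Pd5-C4 is 2.07 Å, at the transition state 2.15 Å. Pd5-C2 runs from 2.35 Å in the first minimum to 2.33 Å at the saddle and to 2.78 Å in the second minimum. Pd5-C1 goes from 2.10 Å in the transition state to 2.07 Å in the second minimum.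

A: What do the phosphorus atoms do meanwhile?

B: In the first minimum Pd5-P3 is 2.38 Å, at the saddle point 2.29 Å, in the second minimum 2.23 Å. Pd5-P6 is 2.28 Å in the first minimum, 2.33 Å at the saddle point and 2.40 Å in the second minimum. At the saddle point the angle P3-Pd5-P6 comes to 90°; it is 89° in the first minimum and 91° in the second minimum.

A: Where does the aryl ring finish?

B: The ring that moved stays on Pd5 at the end, side-on through C4 and its neighbour.

A: Now the energies. What stands behind them?

B: OrbMol v2 aims to copy ωB97M-V/def2-TZVPD; a small network trained at that level on similar steps corrected its electronic energies.

A: Then give me the figures.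

B: The zero is the first minimum, in gas-phase electronic energy. The step takes a climb of 9.8 kcal/mol to the saddle point. One starting conformer underlies the barrier.

A: And the far side of the saddle point?

B: Counted from the start, the final form is 13.9 kcal/mol lower, and the second minimum faces a return barrier of 23.7 kcal/mol.

A: What about the rest of the cycle?

B: Only this one step of the cycle was calculated.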